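Reactions as drawn: `O=[N+]([O-])c1cccc(-[c:2]2[n:4][n:7][cH:10][n:8][n:5]2)c1.C[C:1]#[CH:9]>>C[C:1]1=[CH:9][C@@H:10]2[N:7]=[N:4][C@@:2]1(c1cccc([N+](=O)[O-])c1)[N:5]=[N:8]2` and `O=[N+]([O-])c1cccc(-[c:2]2[n:4][n:7][cH:10][n:8][n:5]2)c1.CO[C:1]#[CH:9]>>CO[C:1]1=[CH:9][C@@H:10]2[N:7]=[N:4][C@@:2]1(c1cccc([N+](=O)[O-])c1)[N:5]=[N:8]2`.

The pair shown is made of two reactions of a single class: each time, from left to right as drawn, a Diels-Alder reaction of an azine with an alkyne.

Single change between the two: the group on C1 is a methyl group in the methyl member and a methoxy group, attached through its oxygen, in the methoxy member. Left-hand side of each reaction: an alkyne and a six-membered ring holding four nitrogens and two carbons. Ring order, as labelled: C2, N4, N7, C10, N8, N5. C2 bears a nitrophenyl group, C10 a hydrogen. The alkyne is C1 triple-bonded to C9, with a hydrogen on C9. Right-hand side of each: one bicyclic molecule, with C2 and C10 as bridgeheads linked by three bridges: N4-N7, N5-N8 and C1-C9. New on the right: C2-C1 and C10-C9, both single bonds. Gone: nothing outright, as every bonded pair on the left is still bonded on the right. The changes of order: C1-C9 drops from a triple to a double bond; C2-N4, C2-N5, N7-C10 and N8-C10 each drop to a single bond; N4-N7 and N5-N8 each rise to a double bond. Where the group sits: on C1 on both sides, directly on an atom whose bonds change. On the left, C1 is an alkyne end; on the right, it is one end of the C1-C9 double bond and is bonded to C2, the carbon with the nitrophenyl group.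

Lower means further towards the negative; at 1.0 kcal/mol or less apart, two reaction energies are too close to call; what is compared throughout is the electronic reaction energy in the gas phase; both reaction energies are defined alike: the difference between the separate, relaxed molecules of the two sides, with the left-hand side subtracted; the four numbers rest on the structures optimised at B3LYP-D3(BJ)/def2-SVP.

The methyl member's reaction energy at B3LYP/def2-SVP amounts to -26.8 kcal/mol, the methoxy member's to -36.0 kcal/mol; the two differ by 9.2 kcal/mol, with the methoxy member the lower.

For the reaction energy at B3LYP-D3(BJ)/def2-SVP the calculation returns -36.2 kcal/mol for the methyl member and -44.7 kcal/mol for the methoxy member: the methoxy member is lower in reaction energy by 8.5 kcal/mol.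

Subtracting the methyl member's reaction energy from the methoxy member's gives the energy of a formal exchange: the methoxy member's reaction forwards, the methyl member's backwards.

The step from B3LYP/def2-SVP to B3LYP-D3(BJ)/def2-SVP changes the reaction energy of the methyl member by -9.4 kcal/mol and that of the methoxy member by -8.7 kcal/mol; the difference was -9.2 kcal/mol and becomes -8.5 kcal/mol: a change of 0.7 kcal/mol.

In this class, where 100 pairs of 84 reactions are counted, the median sizes are 8.2 kcal/mol for the shift of a reaction energy and 0.9 kcal/mol for the change of a difference; in eight pairs out of ten the change stays at 2.0 kcal/mol or less; of 85 pairs with a lower member at B3LYP/def2-SVP, that member is still the lower at B3LYP-D3(BJ)/def2-SVP in 81, the other one in none, and the call is too close in 4; this pair is one of the pairs counted for the class.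

Looking ahead to the next pair of this class, the difference at B3LYP-D3(BJ)/def2-SVP can be put equal to the one at B3LYP/def2-SVP, a rule that is off by 2.0 kcal/mol or less eight times out of ten; in 81 of the 85 ranked pairs the lower member stays the same; a difference changes by 0.9 kcal/mol in the median, a reaction energy on its own shifts by 8.2 kcal/mol: at least twice as much; agreement between the two settings is counted; the accuracy of either level is a separate matter.

For this pair the rule is off by 0.7 kcal/mol, a miss within the 2.0 kcal/mol that covers eight pairs in ten; the methoxy member stays the lower member, at B3LYP/def2-SVP and at B3LYP-D3(BJ)/def2-SVP.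

How often such an estimate holds was counted on some computed cases of the class; for further cases it may hold less often.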